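`C[C:9]1=[CH:4][C@@H:8]2[C:1](=O)[O:2][C@H:7]1[CH:11]=[C:3]2c1ccc([N+](=O)[O-])cc1>>C[c:9]1[cH:4][cH:8][c:3](-c2ccc([N+](=O)[O-])cc2)[cH:11][cH:7]1.O=[C:1]=[O:2]`

`C[C:9]1=[CH:4][C@H:8]2[C:1](=O)[O:2][C@@H:7]1[CH:11]=[C:3]2C(F)(F)F>>C[c:9]1[cH:4][cH:8][c:3](C(F)(F)F)[cH:11][cH:7]1.O=[C:1]=[O:2]`

The two reactions drawn here belong to one class: read from left to right, each is a retro-Diels-Alder loss of carbon dioxide from the bicyclic adduct of a 2-pyrone and an alkyne.

The bicyclic frames are drawn as mirror images, an arbitrary choice, since either enantiomer of each reactant reacts alike; that aside, the single change between the two drawings is the group on C3: the 4-nitrophenyl member carries a 4-nitrophenyl ring there, and the trifluoromethyl member carries a trifluoromethyl group. The connections elsewhere are the same in both reactants. Each reactant is a bridged bicyclic lactone with C7 and C8 as its bridgeheads. Three bridges join them: the lactone bridge of C1 and O2, with C1 as the carbonyl carbon; an alkene bridge of C4 and C9, with a methyl group on C9; and an alkene bridge of C3 and C11.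

The same two bonds break in both reactions, C8-C1 and C7-O2, and no bond forms between atoms that were apart. The lactone bridge leaves as carbon dioxide, in which O2-C1 rises to a double bond. C8-C4, C8-C3, C9-C7 and C7-C11 gain double-bond character, while C4-C9 and C3-C11, drawn as double bonds in the reactant, end up as bonds of a benzene ring.

The changed group sits on C3, which keeps all its neighbours. C3 is bonded directly to C8, so the group stands next to an atom with a breaking bond. Carbon dioxide is one product of both reactions. The other is the benzene ring, with the methyl group on C9 and the changed group on the opposite carbon, C3.

Electronic energy and the level B3LYP-D3(BJ)/def2-SVP apply to every barrier here; two barriers that lie 1.0 kcal/mol or less apart count as too close to call; the zero of both barriers is the reactant at its lowest located minimum; one set of geometries, from the gas phase, serves both media.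

The 4-nitrophenyl member's barrier stands at 14.1 kcal/mol and the trifluoromethyl member's at 16.1 kcal/mol in the gas phase; between the two lies a gap of 2.0 kcal/mol, the 4-nitrophenyl member being the lower.

The 4-nitrophenyl member comes to a barrier of 13.8 kcal/mol in a conductor-like polarizable continuum model of toluene, the trifluoromethyl member to one of 15.6 kcal/mol; the 4-nitrophenyl member's is the lower by 1.8 kcal/mol.

With the change of medium the 4-nitrophenyl member's barrier moves by -0.3 kcal/mol and the trifluoromethyl member's by -0.5 kcal/mol; the gap, the trifluoromethyl member's barrier less the 4-nitrophenyl member's, goes from +2.0 kcal/mol to +1.8 kcal/mol: a move of 0.2 kcal/mol.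

For the 329 pairs counted in this class, which 247 reactions make up, barriers move by 0.5 kcal/mol in the median, gaps by 0.2 kcal/mol, each taken without its sign; in eight of ten pairs the gap moves by 0.4 kcal/mol at most; the order that is called in the gas phase, in 129 pairs, stands in the conductor-like model of toluene in 115, is turned round in none and is too close to call in 14; the class's count takes in this pair too.

As for a further pair of this class, what the gap is in the gas phase serves as the estimate in the conductor-like model of toluene, and eight of ten stay within 0.4 kcal/mol of that; the barriers themselves move at least twice as far: 0.5 kcal/mol in the median against 0.2 kcal/mol; the 0.4 kcal/mol comes from the spread of the gaps' moves and says nothing of the error of the continuum model.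

The gap of this pair moves by 0.2 kcal/mol, which lies within the 0.4 kcal/mol that covers eight cases of ten; the pair's order holds: the 4-nitrophenyl member has the lower barrier in the gas phase and in the conductor-like model of toluene.

How often such an estimate holds was counted on some computed cases of the class; for further cases it may hold less often.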